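On seeing `[H]/N=[C:7](/C)[NH2:6]` and `C[C:5](N)=[O:3]` side by side with the product `[H]/N=[C:7](/C)[O:3][C:5](C)(N)[NH2:6]`, the forecaster thought of a four-centre exchange. It pictured the atoms C7, N6, C5 and O3 as a tight ring in which the amino group would be handed from one carbon to the other.

What do the drawn structures themselves say? In the reactants N6 is the amino nitrogen on C7, and O3 is doubly bonded to C5. In the product N6 sits on C5, and O3 bridges C5 and C7. So C5-N6 forms, O3-C7 forms, and C7-N6 breaks. C5-O3 drops to a single bond. No hydrogen changes its place.

How high should the barrier be? The forecaster reasoned that an exchange of this kind, with no proton relay to help, would be intrinsically costly. It argued that the carbon-nitrogen bond to be cleaved should be a strong one, and that the ring would force poor orbital overlap. The forecaster judged that the neighbouring groups would offer no electronic relief. A high barrier was expected from this.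

Where should the transition state lie? The forecaster reasoned that both reactants would be stabilised by delocalised nitrogen lone pairs. It thought that this delocalisation would be given up at the saturated C5 of the product, and that C7 would win back only part of it through O3. The forecaster concluded that the transition state should therefore be late. It expected N6 to be largely transferred to C5, with a fairly short forming bond. It expected the bond from C7 to N6 to be substantially stretched.

The saddle point and the energies are the RGD1 data set's: electronic energies at B3LYP-D3/TZVP in the gas phase, each side as the set optimised it, each molecule on its own. The set assigned the saddle point to this reaction with a trained classifier and reports no path followed from it at a DFT level. Bond orders (Wiberg, IAO basis) and IAO charges are ours, at B3LYP-D3(BJ)/def2-SVP on the set's geometries.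

What does the four-membered ring of reacting atoms look like at the saddle point? The optimised structure has C5-N6 measuring 1.56 Å at the transition state. On this forming bond, the forecast of 1.75 Å for C5-N6 was 0.19 Å too long.

How long is the bond that breaks? The same structure shows C7-N6 measuring 1.72 Å. The forecast of 1.85 Å for C7-N6 was 0.13 Å too long, which counts as a hit.

And the second forming bond, the one from oxygen? The geometry has O3-C7 measuring 1.86 Å, and with it goes an O3-C7 bond order of 0.40. The old carbonyl bond keeps a C5-O3 bond order of 1.11.

How do the two forming bonds compare? By the Wiberg numbers, the bond order of C5-N6 at the transition state, 0.81, is larger than that of O3-C7, 0.40. The breaking bond carries a C7-N6 bond order of 0.62 at the transition state.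

How far has each bond come? In shares of the whole change, C5-N6 stands at 81% of its change in bond order, and O3-C7 stands at 40% of its change in bond order. For the breaking bond, C7-N6 stands at 47% of its change in bond order. Set against that bond, at the transition state, C5-N6 is further along than C7-N6.

What does this mean for the position of the saddle point? Over the set of bonds, the three forming and breaking bonds have made 56% of their change in bond order on average at the transition state. As to where that places it, the blind forecast that the transition state would be late does not hold: this is a central transition state.

What separates the two sides in energy? The calculation gives a reaction energy of 7.3 kcal/mol. For the way back there is a reverse barrier above the product that comes to 50.9 kcal/mol.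

How high is the climb in the forward direction? The saddle point stands at a barrier of 58.1 kcal/mol above the separate reactants. Against this number, the blind forecast of 48.0 kcal/mol for the barrier was 10.1 kcal/mol too low.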